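`C/[CH:5]=[CH:4]\O.[H]/N=[C:1](/C)[N:6](C)O`

Study notes on one step, structures first. On the enol partner, C4 carries the hydroxy group, C5 carries a methyl group, and the two are joined by the double bond. On the other partner, C1 carries a methyl group and the imine nitrogen with its hydrogen, and it is bonded to N6, which carries a methyl group and a hydroxy group.

The reaction as drawn: `C/[CH:5]=[CH:4]\O.[H]/N=[C:1](/C)[N:6](C)O>>[H]/N=[C:1](/C)[CH:5](C)[CH:4](O)[N:6](C)O`

Reading across the arrow, C1-C5 forms, N6-C4 forms and N6-C1 breaks, while C4-C5 drops to a single bond. So the C4 and C5 pair ends up inserted between C1 and N6, and the product is an open chain. The atoms C1, C5, C4 and N6 make up a ring of four atoms at the transition state.

What would one predict from this alone? The forecaster reasoned that a four-centred thermal exchange should carry a large intrinsic penalty and that nothing here should lower it much. It judged the height of the barrier from that geometry and from the loss of amidine conjugation. The forecaster argued that the hydroxy group on C4 should push electron density onto C5. C1 was expected to be the electrophilic carbon of an imine-type unit. The forecaster inferred that C5 should reach for C1 first and that positive character should build at C4. The forecaster thought N6 a poor partner to C1. Only as that charge developed would N6 swing toward C4 and release C1. So C1-C5 should lead, with N6-C4 and the rupture of N6-C1 coming behind it. The forecaster concluded that the path would run in two stages through a single transition state. It reasoned that the first bond should be largely made before the second began. That should place the transition state beyond the midpoint, so the forecaster expected a late one.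

Now the path itself, with two conventions to fix. Barriers are counted from the complex of the two partners; unless something else is named they are given in electronic energy, in the gas phase, at B3LYP-D3(BJ)/def2-SVP. Also, by bond order is meant the Wiberg bond order in the IAO basis, by charge the IAO charge.

Start near the beginning of the stretch and look at where the three atom pairs stand. 2% into the stretch of the path in which the bonds change, the electronic energy at B3LYP-D3(BJ)/def2-SVP in the gas phase stands at 26.2 kcal/mol above the complex of the two partners; C1-C5 is 2.67 Å long (bond order 0.01), N6-C4 is 2.23 Å long (0.07), N6-C1 is 1.41 Å long (1.05).

Where is the top of the climb? The transition state comes at 36% of the stretch of the path in which the bonds change. At that saddle point the calculation gives a barrier in electronic energy above the complex of the two partners at B3LYP-D3(BJ)/def2-SVP in the gas phase that comes to 59.8 kcal/mol. Right beside it stands a barrier in electronic energy above the complex of the two partners at ωB97M-V/def2-TZVP//B3LYP-D3(BJ)/def2-SVP in the gas phase that comes to 59.8 kcal/mol. On the height: the blind forecast of 38.0 kcal/mol for the barrier in electronic energy above the complex of the two partners at B3LYP-D3(BJ)/def2-SVP in the gas phase lies 21.8 kcal/mol under the calculated value.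

How far have the bonds come at the saddle point? At the transition state, C1-C5 and N6-C1 are about equally far along. Does that place it toward the reactant end or the product end? The blind forecast that the transition state would be late does not hold: judged by how far the bond changes have come, the transition state is central.

Do the bonds change together or one after the other? Each bond has its own mark on the stretch. C1-C5 is half changed at 45% of the stretch of the path in which the bonds change, N6-C4 is half changed at 32% of that stretch, and N6-C1 is half changed at 53% of that stretch. As for the shape of the path, the blind forecast that the path would run in two stages does not hold: the path runs in one stage. The sequence of the two new bonds comes next: the forecast that C1-C5 would change before N6-C4 along the path has the numbers leaning against it: they put N6-C4 ahead, though not by enough on every measure for a firm call.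

Next, the far edge of the stretch, with the same three atom pairs to inspect. 100% into the stretch of the path in which the bonds change, the electronic energy at B3LYP-D3(BJ)/def2-SVP in the gas phase stands at 17.9 kcal/mol above the complex of the two partners; C1-C5 is 1.56 Å long (bond order 0.95), N6-C4 is 1.47 Å long (0.94), N6-C1 is 2.22 Å long (0.11).

Note that the point at 100% of that stretch is not the path's end: its energy stands 23.7 kcal/mol above the minimum at the product end of the path. The whole path has a reaction energy in electronic energy between the minima at the two ends of the path at B3LYP-D3(BJ)/def2-SVP in the gas phase that comes to -5.8 kcal/mol.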